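I start with what the forecaster could see: the two structures, the bonds that change, the level and the medium. It could see no number of the calculation, neither a barrier nor a length.

I read the structures first. Partner A is `[NH3:6]`, which bears N6 and H6, and partner B is `[H]/N=C\[C:7]([CH2:3]C)=N\[H]`, which bears C3 and C7. C7 carries the ethyl group through C3, a double bond to nitrogen, and a carbon that has its own double bond to nitrogen. Four bonds must change. C7-N6 forms and C3-H6 forms. C3-C7 breaks and H6-N6 breaks. H6 moves from N6 to C3, and the ethyl group leaves as ethane. C3, C7, N6 and H6 make up the ring of four atoms at the transition state.

Now the forecaster's reasoning, in short. The forecaster reasoned that this ring would have no good way to spread charge. It reasoned that C3 would have to carry carbanion-like character while taking up H6, and that an alkyl carbon would do this poorly. The forecaster thought that the groups on C7 would help somewhat by making C7 electrophilic. It concluded that a strong carbon-carbon bond and a strong nitrogen-hydrogen bond would still have to break with poor support for the charged ring. The forecaster judged that the step should be close to thermoneutral, and that the ring should force all four changes forward at once. It concluded that the transition state should be central. It expected C7-N6 to stand stretched beyond its final length, with C3-H6 stretched as well.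

I turn to the calculation and take the lengths bond by bond. The product gives me a yardstick, C3-H6 at 1.10 Å at the product end of the path. The optimised saddle point has C3-H6 at 1.74 Å at the transition state. The forecast of 1.45 Å for C3-H6 is 0.29 Å shorter than the calculated value.

I do the same at C7. The path closes with C7-N6 at 1.38 Å at the product end of the path. The saddle point holds C7-N6 at 1.54 Å at the transition state. The forecast of 1.75 Å for C7-N6 is 0.21 Å longer than the calculated value.

Now the two breaking bonds. They start from H6-N6 at 1.02 Å at the reactant end of the path and C3-C7 at 1.52 Å. At the saddle point they stand at H6-N6 at 1.11 Å at the transition state and C3-C7 at 2.29 Å.

What moves the structure across the saddle point? The computed structure has a single imaginary frequency of 1051i cm-1. Of the stretching of the four forming and breaking bonds in the imaginary mode, C3-H6 makes up 80%.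

Next I want bond orders. Here by bond order is meant the Wiberg bond order in the IAO basis, by charge the IAO charge, at B3LYP-D3(BJ)/def2-SVP. The saddle point has C7-N6 with a bond order of 0.82 at the transition state and C3-C7 with a bond order of 0.30. C7-N6 has covered 71% of the way to its product bond order, and C3-C7 has covered 70% of the way to its product bond order. C3-H6 has covered 17% of the way to its product bond order, and H6-N6 has covered 30% of the way to its product bond order. The guess that the changes would all go forward together does not hold at the saddle point, where the transfer of H6 lags behind. The four forming and breaking bonds have made 47% of their change in bond order on average. On the look of the saddle point, the blind forecast that the transition state would be central holds: this is a central transition state. Along the path the bonds change in one stage.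

Now the charge across the two molecules. Partner A has given up 0.45 e of charge at the transition state, and partner B has taken up 0.45 e of charge at the transition state. I check the orbitals next. The gap from the HOMO of partner A to the LUMO of partner B at B3LYP-D3(BJ)/def2-SVP, 5.3 eV, is smaller than the gap from the HOMO of partner B to the LUMO of partner A at B3LYP-D3(BJ)/def2-SVP, 8.5 eV.

Energies remain, and I fix the convention for them: barriers are counted from the complex of the two partners; unless something else is named they are given in electronic energy, in the gas phase, at ωB97M-V/def2-TZVP//B3LYP-D3(BJ)/def2-SVP. I split the cost between the two partners. The 8.4 kcal/mol of electronic energy to distort partner A, the 86.0 kcal/mol of electronic energy to distort partner B and the electronic interaction energy of -18.2 kcal/mol between them add up to the barrier of 76.2 kcal/mol in electronic energy above the separated molecules at B3LYP-D3(BJ)/def2-SVP in the gas phase.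

Now the figure I set out for. The step has a barrier in electronic energy above the complex of the two partners at ωB97M-V/def2-TZVP//B3LYP-D3(BJ)/def2-SVP in the gas phase that comes to 89.6 kcal/mol. The blind forecast of 72.0 kcal/mol for the barrier in electronic energy above the complex of the two partners at ωB97M-V/def2-TZVP//B3LYP-D3(BJ)/def2-SVP in the gas phase lies 17.6 kcal/mol under the calculated value.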